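In `C[S:5]C.CC[C@@H](C)[CH2:4][F:2]>>CC[C@@H](C)[CH2:4][S+:5](C)C.[F-:2]`, two bonds change: S5-C4 forms and C4-F2 breaks. As drawn, from left to right, this step is a bimolecular alkylation of a sulfide by an alkyl halide to a sulfonium salt. As drawn, S5 carries two methyl groups and no formal charge. C4 is a methylene end that bears F2 and is joined to a stereocentre with a methyl group and an ethyl group. On the product side S5 is bonded to three carbons and has a formal positive charge, and F2 stands alone as fluoride with a formal negative charge.

How high is the climb to the saddle point between these two sides? Which kind of energy is meant by that height, and from which starting point is it counted? For the reference number of this discussion, barriers are counted from the separated molecules; unless something else is named they are given in electronic energy, in a conductor-like polarizable continuum model of acetonitrile, at ωB97M-V/def2-TZVP//B3LYP-D3(BJ)/ma-def2-SVP (with p functions on hydrogen); the geometries were optimised in that medium too. On those terms the saddle point carries a 34.7 kcal/mol barrier in electronic energy above the separated molecules at ωB97M-V/def2-TZVP//B3LYP-D3(BJ)/ma-def2-SVP (with p functions on hydrogen) in a conductor-like polarizable continuum model of acetonitrile.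

The next kind of energy brings a 34.5 kcal/mol barrier in electronic energy with zero-point energy above the separated molecules at ωB97M-V/def2-TZVP//B3LYP-D3(BJ)/ma-def2-SVP (with p functions on hydrogen) in a conductor-like polarizable continuum model of acetonitrile. The enthalpy of activation is the difference in enthalpy between the transition state and the reactants, which includes the zero-point and thermal terms at constant pressure. For this step the calculation finds a 34.6 kcal/mol barrier in enthalpy above the separated molecules at ωB97M-V/def2-TZVP//B3LYP-D3(BJ)/ma-def2-SVP (with p functions on hydrogen) in a conductor-like polarizable continuum model of acetonitrile. Free energy comes next, and the harmonic treatment yields a 45.3 kcal/mol barrier in free energy (harmonic, 1 atm) above the separated molecules at ωB97M-V/def2-TZVP//B3LYP-D3(BJ)/ma-def2-SVP (with p functions on hydrogen) in a conductor-like polarizable continuum model of acetonitrile. With the low modes treated after Grimme, the step has a 46.2 kcal/mol barrier in free energy (low modes after Grimme, 1 atm) above the separated molecules at ωB97M-V/def2-TZVP//B3LYP-D3(BJ)/ma-def2-SVP (with p functions on hydrogen) in a conductor-like polarizable continuum model of acetonitrile. The standard state is the remaining choice among these kinds. The molar standard state yields a 43.4 kcal/mol barrier in free energy (harmonic, 1 M) above the separated molecules at ωB97M-V/def2-TZVP//B3LYP-D3(BJ)/ma-def2-SVP (with p functions on hydrogen) in a conductor-like polarizable continuum model of acetonitrile. Combined with the low-mode treatment, it yields a 44.4 kcal/mol barrier in free energy (low modes after Grimme, 1 M) above the separated molecules at ωB97M-V/def2-TZVP//B3LYP-D3(BJ)/ma-def2-SVP (with p functions on hydrogen) in a conductor-like polarizable continuum model of acetonitrile.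

From where else can the count begin? From a second zero the step shows a 37.3 kcal/mol barrier in electronic energy above the complex of the two partners at ωB97M-V/def2-TZVP//B3LYP-D3(BJ)/ma-def2-SVP (with p functions on hydrogen) in a conductor-like polarizable continuum model of acetonitrile. The same saddle point also carries a 38.9 kcal/mol barrier in free energy (harmonic, 1 M) above the complex of the two partners at ωB97M-V/def2-TZVP//B3LYP-D3(BJ)/ma-def2-SVP (with p functions on hydrogen) in a conductor-like polarizable continuum model of acetonitrile. As for the distance between the two zeros, counted from the complex of the two partners the barrier in electronic energy at B3LYP-D3(BJ)/ma-def2-SVP (with p functions on hydrogen) in a conductor-like polarizable continuum model of acetonitrile is 3.3 kcal/mol higher than counted from the separated molecules. One caution: in a basis of this size each partner borrows the other's basis functions once the two are close, which lowers the complex and the transition state by a few kcal/mol against the separated molecules (basis-set superposition).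

Where does the step lead? The path shows a reaction energy of 7.8 kcal/mol in electronic energy between the minima at the two ends of the path at B3LYP-D3(BJ)/ma-def2-SVP (with p functions on hydrogen) in a conductor-like polarizable continuum model of acetonitrile. The step has a reaction energy of 12.8 kcal/mol in electronic energy between the minima at the two ends of the path at ωB97M-V/def2-TZVP//B3LYP-D3(BJ)/ma-def2-SVP (with p functions on hydrogen) in a conductor-like polarizable continuum model of acetonitrile.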